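`C=C1C(=O)O[C@H](C[C:1](C)=[O:4])[C@@H]1CC1=C(C)CCC1=O.[RuH2:3]<-1<-2(<-[C-]#[O+])<-[P](C(C)C)(C(C)C)CC[NH:6]2CC[P]1(C(C)C)C(C)C`

A: The organic partner is a five-membered lactone ring with an exocyclic methylene group. One arm on that ring ends in a methylated cyclopentenone, and the other ends in a methyl ketone, whose carbon C1 and oxygen O4 are the reacting site. The cyclopentenone and the lactone carbonyl stay unchanged across the drawing. `C=C1C(=O)O[C@H](C[C:1](C)=[O:4])[C@@H]1CC1=C(C)CCC1=O.[RuH2:3]<-1<-2(<-[C-]#[O+])<-[P](C(C)C)(C(C)C)CC[NH:6]2CC[P]1(C(C)C)C(C)C>>C=C1C(=O)O[C@H](C[C@@H:1](C)[O-:4])[C@@H]1CC1=C(C)CCC1=O.[RuH+:3]<-1<-2(<-[P](C(C)C)(CC[NH:6]1CC[P]2(C(C)C)C(C)C)C(C)C)<-[C-]#[O+]`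

B: Behind both energies and geometries stands a neural network potential, OrbMol v2.

A: And what is the event?

B: What happens here is the shift of a hydride from a pincer complex of ruthenium to a carbonyl group, as far as the ion pair.

A: What sits on the metal?

B: The ligands on Ru3 at the start include carbon monoxide and an amine pincer with two diisopropylphosphino arms. Ru3 also carries H3 and another hydride, and N6 of the pincer carries H6.

A: Which atoms move?

B: As drawn, C1-H3 forms while Ru3-H3 breaks. In the end drawing, O4 bears a negative charge and Ru3 a positive one.

A: The drawing leaves two questions open. Does O4 meet H6 on the way, and does H3 part fully from Ru3?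

B: Take the points in order. What about the starting form?

A: At the start the two drawn molecules make up one complex. No bond lengths are given for the start and the end, as too few were checked.

B: And at the top of the barrier?

A: C1-H3 measures 1.61 Å at the top of the barrier, and Ru3-H3 is 1.77 Å at the top of the barrier. The angle Ru3-H3-C1 measures 142° at the top of the barrier. O4-C1 measures 1.25 Å at the top of the barrier. Ru3-N6 is 2.18 Å at the top of the barrier.

B: And on the side of the amine?

A: At the top of the barrier O4···H6 is 1.86 Å. N6-H6 is 1.03 Å at the top of the barrier, and at the top of the barrier the angle N6-H6-O4 comes to 156°.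

B: What do we find in the final form?

A: The step ends at an ion pair, in which O4 is held by H6 on N6. At the end H3 still bridges to Ru3, though the drawing shows no bond.

B: Now the energies. OrbMol v2 was fitted to ωB97M-V/def2-TZVPD; a small network taught at that level on like steps corrected the electronic energies.

A: Electronic energies hold no zero-point energy, and a hydrogen moves in this step.

B: Gas-phase electronic energy is meant, counted from the starting minimum.

A: This step has an 8.0 kcal/mol barrier.

B: The barrier counts from a single arrangement and conformer of the partners, and a lower one may exist.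

A: The step ends 4.5 kcal/mol above its start. That leaves 3.5 kcal/mol for the reverse step.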